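I start with what is drawn. The first reaction is `Clc1ccccc1[N:7]=[N+:4]=[N-:5].C[Se][CH:1]=[CH2:9]>>C[Se][C@H:1]1[N:7](c2ccccc2Cl)[N:4]=[N:5][CH2:9]1`. The azide `[N-:5]=[N+:4]=[N:7]c1ccccc1Cl` carries a 2-chlorophenyl group on N7. The partner `[CH2:9]=[CH:1][Se]C` carries a methylselenyl group on C1, and C9 is the bare methylene end. In the second reaction the azide is `[N-:5]=[N+:4]=[N:7]c1ccc([N+](=O)[O-])cc1`, with a 4-nitrophenyl group on N7 and the same partner. That is the one change: the group on N7. N7 is an atom that gains a bond. The chlorine stands on the ring carbon next to the one bearing N7. The nitro group stands opposite that carbon. Two bonds form: N7-C1 and N5-C9. The product carries a ring of five atoms.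

From the structures one would expect the nitro group to pull the azide's empty orbital down in energy. That should narrow the gap to the alkene's occupied orbital. The forecaster expected the chloro group to give only small electronic activation. It also expected that group to twist the ring out of conjugation with the azide. The forecaster concluded that the 4-nitrophenyl member would have the lower barrier, and it guessed the size of the gap as well.

The setting, unless another is named: electronic energy, ωB97M-V/def2-TZVP//B3LYP-D3(BJ)/def2-SVP, the gas phase, with a barrier measured from the separated molecules. As to the order of the two members, the blind forecast that the 4-nitrophenyl member would have the lower barrier does not hold: the barrier in electronic energy above the separated molecules at ωB97M-V/def2-TZVP//B3LYP-D3(BJ)/def2-SVP in the gas phase for the 2-chlorophenyl member, 17.8 kcal/mol, is lower than that for the 4-nitrophenyl member, 19.0 kcal/mol. The blind forecast of 2.0 kcal/mol for the gap by which the 4-nitrophenyl member would lie below the other, both barriers taken in electronic energy above the separated molecules at ωB97M-V/def2-TZVP//B3LYP-D3(BJ)/def2-SVP in the gas phase, came out 3.2 kcal/mol too large. Set plainly, the barrier in electronic energy above the separated molecules at ωB97M-V/def2-TZVP//B3LYP-D3(BJ)/def2-SVP in the gas phase of the 2-chlorophenyl member lies 1.2 kcal/mol below that of the 4-nitrophenyl member.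

Now I go to the transition states. The bond orders are of Wiberg's kind, in the IAO basis, at B3LYP-D3(BJ)/def2-SVP. The changed group sits on N7. The next bond to ask about is N7-C1, and I set it beside N5-C9. N5-C9 at the transition state of the 2-chlorophenyl member, 2.04 Å, is shorter than N7-C1, 2.27 Å. Turning to the other aryl group, N5-C9 at the transition state of the 4-nitrophenyl member, 2.03 Å, is shorter than N7-C1, 2.29 Å. Which bond has moved on in each? N5-C9 is further along than N7-C1 at the transition state of the 2-chlorophenyl member, and N5-C9 is further along than N7-C1 at the transition state of the 4-nitrophenyl member. Setting the members side by side, the two members are about the same in the N7-C1 distance, the N5-C9 distance, the share of its change in bond order that N7-C1 has made and the share of its change in bond order that N5-C9 has made, all at the transition state. On the place along the path, the transition state is early in both members.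

I look at where the step ends. The reaction energy in electronic energy between the separate, relaxed molecules of the two sides at ωB97M-V/def2-TZVP//B3LYP-D3(BJ)/def2-SVP in the gas phase for the 4-nitrophenyl member, -32.6 kcal/mol, and that for the 2-chlorophenyl member, -31.8 kcal/mol, are about the same.

One check remains, on the energies at the geometry's own method. The barrier in electronic energy above the separated molecules at B3LYP-D3(BJ)/def2-SVP in the gas phase for the 2-chlorophenyl member, 10.0 kcal/mol, is lower than that for the 4-nitrophenyl member, 11.5 kcal/mol.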